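Student: How high is the barrier when `CC(C)C1(C)NC1=O` opens to `[H]/N=C(/C)C(=O)C(C)C`, and what does the transition state look like?

Tutor: Let me begin with a forecaster who saw only the two structures and the bonds that change. The forecaster thought of a shift of an alkyl group between neighbouring carbons while a ring bond opens. It reasoned that the nitrogen lone pair would push toward the ring carbon that gives up the group, and that the carbonyl carbon should become the site that receives it. The forecaster pictured the isopropyl carbon moving with its bonding pair to that carbon. The forecaster argued that the ring bond to nitrogen would have to lengthen before the migrating carbon could bridge, so it expected that bond to be stretched further than the carbon-carbon bond being given up. On the barrier, the forecaster reasoned that opening a small ring should make the shift cheaper than an ordinary alkyl shift, but that breaking two bonds in one step would keep a cost. The forecaster assumed that the release of energy would be large, and it expected the need for stretching to put the transition state at a central position all the same.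

Now the structures themselves, read with their labels: `C[C:6]1([CH:1](C)C)[NH:2][C:7]1=O>>[H]/[N:2]=[C:6](/C)[C:7](=O)[CH:1](C)C`. In the reactant a ring of three atoms holds C6, N2 and C7. C7 bears the carbonyl oxygen. C6 bears a methyl group and the isopropyl group, whose middle carbon is C1. Between reactant and product, C1-C6 breaks and C7-N2 breaks, while C1-C7 forms. In the product C6-N2 rises to a double bond. The reacting atoms C1, C6, N2 and C7 make up a ring of four atoms at the transition state.

What does the geometry there look like? The calculation gives lengths of 1.96 Å for C1-C6 and 2.16 Å for C7-N2 and 2.23 Å for C1-C7 at the transition state. Lengths tell only part of it, and for the rest a convention is needed: by bond order is meant the Wiberg bond order in the IAO basis, by charge the IAO charge, at B3LYP-D3(BJ)/def2-SVP on the data set's geometries. For the two breaking bonds the calculation finds that the bond order of C7-N2 at the transition state, 0.27, is smaller than that of C1-C6, 0.47. The forming bond shows a bond order of 0.22 for C1-C7 at the transition state, and beside it stands a bond order of 1.28 for C6-N2. On how far each has come: C7-N2 stands at 80% of its change in bond order, and C1-C6 stands at 51% of its change in bond order. For the new bond, C1-C7 stands at 22% of its change in bond order. Over the set, the three forming and breaking bonds have made 51% of their change in bond order on average. The charges at the two atoms of the opening ring bond come out as C7 with a charge of 0.48 e and N2 with a charge of -0.65 e.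

That brings us to your question about height, and a word on conventions comes with it: energies are given in electronic energy at B3LYP-D3/TZVP in the gas phase, unless something else is named, and a barrier is counted from the reactant as the data set optimised it on its own. Bond orders and charges are ours, at B3LYP-D3(BJ)/def2-SVP on the geometries of the RGD1 data set; the energies are that set's own, at B3LYP-D3/TZVP; the set assigned the saddle point to this reaction with a trained classifier, and it reports no path followed from it at a DFT level. The data set lists this step in the opposite direction: the side told here as the reactant is the one that it lists as the product, and the barrier told here is counted from the data set's own energies of the saddle point and of that side. For the climb the calculation gives a barrier of 55.4 kcal/mol in electronic energy at B3LYP-D3/TZVP in the gas phase (above the reactant as the data set optimised it on its own). Between the two sides it gives a reaction energy of -20.0 kcal/mol in electronic energy at B3LYP-D3/TZVP in the gas phase (between the molecules of the two sides, each as the data set optimised it on its own). For the way back it gives a reverse barrier of 75.5 kcal/mol in electronic energy at B3LYP-D3/TZVP in the gas phase (above the product as the data set optimised it on its own).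

Now the verdicts, item by item. On the bond that the isopropyl carbon gives up: the blind forecast of 1.95 Å for C1-C6 at the transition state was 0.01 Å too short, which counts as a hit. On the ring bond to nitrogen: the forecast of 2.15 Å for C7-N2 was 0.01 Å too short, which counts as a hit. On the position of the saddle point: the blind forecast that the transition state would be central holds: the transition state is central. On the height: the blind forecast of 33.0 kcal/mol for the barrier in electronic energy at B3LYP-D3/TZVP in the gas phase (above the reactant as the data set optimised it on its own) was 22.4 kcal/mol too low.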